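Student: When somebody quotes "the barrier" of this cycloaddition, which number is meant?

Tutor: Let us start with the structures. One reactant is `C[C:6]#[N+:3][O-:4]`. Its carbon C6 carries a methyl group and is triply bonded to N3, which bears a formal positive charge, and O4 at the end bears the negative one. The other reactant is `CC(=O)C1=CC(=O)[CH:2]=[CH:8]C1=O`, a six-membered ring with two ring carbonyl groups and an acetyl group. C2 and C8 are the two hydrogen-bearing carbons of one ring double bond, and each of them has a ring carbonyl carbon as its neighbour; the acetyl group stands on the other double bond of the ring. In the product `CC(=O)C1=CC(=O)[C@@H:2]2[C:6](C)=[N:3][O:4][C@@H:8]2C1=O` two new bonds are drawn: C6-C2 forms and O4-C8 forms. C6-N3 drops to a double bond, and C2-C8 drops to a single bond. At the saddle point the reacting atoms form a ring of five atoms.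

How high is the climb to that saddle point? Which kind of energy is meant, and from where do we count? A convention is needed before any value, and here the level is ωB97M-V/def2-TZVP//B3LYP-D3(BJ)/def2-SVP in the gas phase and the energies are given in electronic energy, unless something else is named; a barrier is counted from the separated molecules. For this step the calculation finds a barrier in electronic energy above the separated molecules at ωB97M-V/def2-TZVP//B3LYP-D3(BJ)/def2-SVP in the gas phase that comes to 6.7 kcal/mol.

Now we change the kind of energy, one rung at a time. Zero-point energy is the vibrational energy that a molecule keeps even in its lowest vibrational state. With it included, the same saddle point has a barrier in electronic energy with zero-point energy above the separated molecules at ωB97M-V/def2-TZVP//B3LYP-D3(BJ)/def2-SVP in the gas phase that comes to 7.5 kcal/mol. The next rung is a barrier in enthalpy above the separated molecules at ωB97M-V/def2-TZVP//B3LYP-D3(BJ)/def2-SVP in the gas phase that comes to 6.9 kcal/mol. After that comes a barrier in free energy (harmonic, 1 atm) above the separated molecules at ωB97M-V/def2-TZVP//B3LYP-D3(BJ)/def2-SVP in the gas phase that comes to 19.8 kcal/mol. For the size of that change at the level of the geometry, going from electronic energy to free energy (harmonic, 1 atm) at B3LYP-D3(BJ)/def2-SVP in the gas phase raises the barrier, counted from the separated molecules, by 13.1 kcal/mol. What does another treatment of the low modes do? It leads to a barrier in free energy (low modes after Grimme, 1 atm) above the separated molecules at ωB97M-V/def2-TZVP//B3LYP-D3(BJ)/def2-SVP in the gas phase that comes to 20.2 kcal/mol. And another standard state? Then the computed value is a barrier in free energy (low modes after Grimme, 1 M) above the separated molecules at ωB97M-V/def2-TZVP//B3LYP-D3(BJ)/def2-SVP in the gas phase that comes to 18.3 kcal/mol.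

The second question is the starting point. The two molecules can form a complex on the way to the saddle point, and that complex is a zero of its own. Seen from there, the step shows a barrier in electronic energy above the complex of the two partners at ωB97M-V/def2-TZVP//B3LYP-D3(BJ)/def2-SVP in the gas phase that comes to 16.5 kcal/mol. From the same complex the calculation also yields a barrier in free energy (harmonic, 1 atm) above the complex of the two partners at ωB97M-V/def2-TZVP//B3LYP-D3(BJ)/def2-SVP in the gas phase that comes to 18.1 kcal/mol. How far apart do the two zeros lie at the level of the geometry? There, counted from the complex of the two partners the barrier in electronic energy at B3LYP-D3(BJ)/def2-SVP in the gas phase is 12.3 kcal/mol higher than counted from the separated molecules. Keep basis-set superposition in mind: with a double-zeta basis, partners that sit close use each other's basis functions, so the complex and the saddle point both come out a few kcal/mol too low relative to the separated molecules.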